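`O=[C:5]=[N:4][CH3:6]`

C5-H6 has to form and C6-H6 has to break in `O=[C:5]=[N:4][CH3:6]>>O=[CH:5][N:4]=[CH2:6]`. A carbon-hydrogen bond forms, a carbon-hydrogen bond breaks, a carbon-nitrogen single bond becomes a double bond and a carbon-nitrogen double bond becomes a single bond: this step and the other members of its class, steps that start from one molecule, taken from two public data sets and computed anew, share this pattern of bonds. The class takes in which changing bonds share an atom and leaves out all else in a structure; in size the members go up to 8 non-hydrogen atoms.

What does the reactant offer? It is methyl isocyanate, an open chain with no ring in it. C6 is the methyl carbon and bears H6 and two further hydrogens. A single bond joins C6 to N4, and N4 carries nothing beyond its two carbon neighbours. A double bond joins N4 to C5, the carbon of the isocyanate group, and C5 has a second double bond, to the oxygen. C5 bears no hydrogen.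

Which atoms lie between the two ends of the step? H6 is bonded to C6 in the reactant and to C5 in the product, and N4 stands between these two carbons. At the saddle point H6, C6, N4 and C5 form a ring of four atoms.

What becomes of the bonds at N4? C6-N4 rises to a double bond. N4-C5 drops to a single bond.

What is new in the product? It is an imine with a formyl group on its nitrogen: C5 now bears the former H6 beside the oxygen, and C6 is a methylene end with two hydrogens.

Both barriers count from the minimum at the reactant end of the path, at B3LYP-D3(BJ)/def2-SVP in the gas phase, with geometries and harmonic frequencies of that level; in this class one molecule passes through the saddle point. No vibration is ever at rest; what all of them keep at absolute zero is the zero-point energy, and its change enters the barrier. -3.7 kcal/mol: that is the correction of this step, whose barrier is 90.8 kcal/mol in electronic energy and 87.1 kcal/mol with zero-point energy. Four in five of 46 counted steps of the class show a correction from -4.9 kcal/mol to -3.4 kcal/mol, median -3.9 kcal/mol; this step's correction lies inside that range. An estimate for a further step of the class: its electronic barrier with 3.9 kcal/mol taken off, give or take 1.0 kcal/mol; at least four counted steps in five bear that out. For this step the median correction gives 86.9 kcal/mol, the computed barrier 87.1 kcal/mol: a gap of 0.2 kcal/mol, inside the margin.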